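The ring of atoms in which the bonds change has five members, and the reaction that builds it is drawn as `CC[CH:2]=[N+:4]=[N-:9].CC[C:8](C)=[S:3]>>CC[C@@H:2]1[N:4]=[N:9][C@:8](C)(CC)[S:3]1`. As drawn, from left to right, this step is a 1,3-dipolar cycloaddition of a diazo compound to a thiocarbonyl group. The diazo compound, `CC[CH:2]=[N+:4]=[N-:9]`, is a chain of three carbons whose end carbon, C2, is double-bonded to N4, with N9 as the terminal nitrogen. N4 bears a formal positive charge and N9 a formal negative charge. The thiocarbonyl compound, `CC[C:8](C)=[S:3]`, is a thioketone in which C8 is double-bonded to S3. The product side holds one neutral molecule, `CC[C@@H:2]1[N:4]=[N:9][C@:8](C)(CC)[S:3]1`, a cyclic compound with one sulfur, two nitrogen and two carbon atoms in its ring. On this side there are two new bonds: C2-S3 forms, linking the diazo carbon to the sulfur, and N9-C8 forms, linking the terminal nitrogen to the thiocarbonyl carbon. S3 now stands between two carbons. S3-C8 drops to a single bond, and C2-N4 drops to a single bond. No pair of atoms bonded on the left comes apart in the drawing; what is gone is the double bond at each of these two positions, along with both formal charges. C2 carries an ethyl group and a hydrogen, and C8 carries a methyl and an ethyl group. In the product, C2 and C8 are both stereocentres, each drawn with a defined configuration. The class is one in which two molecules become one; both reaction energies are differences between the separate, relaxed molecules of the two sides, product side less reactant side; everything here is at B3LYP-D3(BJ)/def2-SVP in the gas phase, the geometries and harmonic frequencies too; each species counts as an ideal gas at 1 atm, 298.15 K. A correction of +18.6 kcal/mol leads from this step's reaction energy of -35.3 kcal/mol in electronic energy to -16.7 kcal/mol in free energy. Two molecules end as one, so free motion has turned into vibration: the entropy term alone comes to +16.0 kcal/mol; zero-point energy and thermal enthalpy make up the other +2.6 kcal/mol of the correction. Whatever the class, over 22,021 computed steps in which two molecules become one, the largest with 28 non-hydrogen atoms, the middle one of the corrections is +18.1 kcal/mol; four in five stay between +16.1 kcal/mol and +19.7 kcal/mol; where no class is known, add 18.1 kcal/mol to the electronic reaction energy and keep a margin of 2.0 kcal/mol. That margin comes from the classes counted, most of them cycloadditions, and does not hold for every class: many steps that join two molecules add only about 15 kcal/mol. Counting this class alone, 71 steps give a median correction of +17.6 kcal/mol, four in five between +16.5 kcal/mol and +18.5 kcal/mol; the step told here stands over that range. On a further step of the class the estimate of the reaction energy in free energy is its electronic reaction energy plus 17.6 kcal/mol, give or take 1.1 kcal/mol, as far as that range reaches from the median; it is the correction's spread that the margin measures: how accurate the reaction energy is at this level is another matter. For this step the coarser estimate is -17.2 kcal/mol, the computed value -16.7 kcal/mol: 0.5 kcal/mol away, inside the coarser rule's margin of 2.0 kcal/mol. By the class's rule the estimate is -35.3 kcal/mol plus 17.6 kcal/mol, or -17.7 kcal/mol: a gap of 1.0 kcal/mol to the computed -16.7 kcal/mol, inside that rule's margin of 1.1 kcal/mol; the nearer estimate is the coarser one; a step beyond the end of the class's range that lies nearer the median can still lie inside the class's margin, which is that range's longer side.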